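What did the forecaster think on first seeing `C/[CH:5]=[CH:2]/[CH:1]=[O:6].C[C:9](C)=[CH:8]c1ccco1>>C[C@@H:5]1[CH:2]=[CH:1][O:6][C@@H:8](c2ccco2)[C:9]1(C)C`? It thought of four atoms meeting two: the chain from C5 to O6 would act as the four-atom part, carbonyl oxygen included, and the alkene carbons C8 and C9 would supply the other two.

The step drawn here, read from left to right, is a hetero-Diels-Alder reaction of a heterodiene with an alkene. Partner A is `C/[CH:5]=[CH:2]/[CH:1]=[O:6]`, which bears C1, C2, C5 and O6, and partner B is `C[C:9](C)=[CH:8]c1ccco1`, which bears C8 and C9.

Now read the drawing with me. You see C5 carrying one methyl group, C9 carrying two, and C8 carrying the furan ring. Two bonds form, C5-C9 and O6-C8, and they close a six-membered ring that holds O6. Along the way, C2-C1 rises to a double bond, while C5-C2, C1-O6 and C9-C8 each drop to a single bond.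

Which carbon of partner B should bond to C5? The forecaster reasoned that the carbonyl would pull density along the chain and leave C5 short of electrons. It expected C9 to be the attacking carbon, because that would put the developing positive charge on C8, beside the furan ring. What would that do to the two contacts? C5-C9 should be appreciably formed at the transition state, and O6-C8 should still be long, with the oxygen only beginning to reach toward C8. The forecaster concluded that the transition state would be central, with one bond appreciably formed and the other barely begun.

And the height of the climb? The forecaster judged that the unsaturated aldehyde would be an unwilling heterodiene with no catalyst present. It argued that the two methyl groups on C9 would make bonding to the methyl-bearing C5 harder. It expected the barrier from the complex of the two partners to carry the cost of organizing them.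

Now to the calculation. What does it locate? A saddle point with a single imaginary frequency of 515i cm-1. Take the carbon-carbon contact there: the optimised structure has C5-C9 measuring 2.00 Å at the transition state. The forecast of 2.05 Å for C5-C9 was 0.05 Å too long, which counts as a hit. Now the carbon-oxygen contact, where you read O6-C8 measuring 2.20 Å. The forecast of 2.75 Å for O6-C8 was 0.55 Å too long. To see where these contacts end up, look at the finished ring, with C5-C9 measuring 1.56 Å at the product end of the path and O6-C8 measuring 1.44 Å.

Now a second measure of the new bonds. By bond order is meant the Wiberg bond order in the IAO basis, by charge the IAO charge, at B3LYP-D3(BJ)/def2-SVP. At the saddle point the new bonds stand at a C5-C9 bond order of 0.53 at the transition state and an O6-C8 bond order of 0.26. How far have they come? C5-C9 has made 55% of its change in bond order, and O6-C8 has made 28% of its change in bond order. The two forming bonds have made 42% of their change in bond order on average. On the look of the saddle point as a whole, the blind forecast that the transition state would be central holds: the saddle point is central.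

What of the bonds being rewritten? The chain carries a C2-C1 bond order of 1.40 at the transition state, a C5-C2 bond order of 1.30 and a C1-O6 bond order of 1.50. The old alkene link stands at a C9-C8 bond order of 1.29. Two further readings describe the motion across the saddle. C5-C9 makes up 86% of the stretching of the two forming bonds in the imaginary mode, and O6-C8 makes up 14% of the stretching of the two forming bonds in the imaginary mode. The path itself comes with a synchronicity of 0.68 at the transition state, and the path has a single stage.

Turn next to the frontier orbitals of the two partners. The levels to look at include the HOMO of partner B at -5.5 eV at B3LYP-D3(BJ)/def2-SVP and the LUMO of partner A at -1.8 eV at B3LYP-D3(BJ)/def2-SVP. The gap from the HOMO of partner A to the LUMO of partner B at B3LYP-D3(BJ)/def2-SVP, 6.2 eV, is larger than the gap from the HOMO of partner B to the LUMO of partner A at B3LYP-D3(BJ)/def2-SVP, 3.7 eV.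

Energies come next: unless the sentence names something else, read every energy as free energy (low modes after Grimme, 1 M) at M06-2X/def2-TZVP on geometries from B3LYP-D3(BJ)/def2-SVP in the gas phase and every barrier as measured from the complex of the two partners. What does it cost to bring each partner into shape? Partner A needs 23.7 kcal/mol of electronic energy to distort partner A into its transition-state shape at B3LYP-D3(BJ)/def2-SVP in the gas phase. Partner B needs 20.7 kcal/mol of electronic energy to distort partner B into its transition-state shape at B3LYP-D3(BJ)/def2-SVP in the gas phase. Against these stands an electronic interaction energy of -21.8 kcal/mol between the two distorted partners at the transition state at B3LYP-D3(BJ)/def2-SVP in the gas phase. The two ends of the path are linked by a reaction energy that comes to -11.1 kcal/mol between the minima at the two ends of the path, in free energy (low modes after Grimme, 1 M) at M06-2X/def2-TZVP//B3LYP-D3(BJ)/def2-SVP in the gas phase.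

How high, then, is the climb? One answer is a barrier of 22.5 kcal/mol above the separated molecules, in electronic energy at B3LYP-D3(BJ)/def2-SVP in the gas phase. The free-energy answer is a barrier of 36.7 kcal/mol above the complex of the two partners, in free energy (low modes after Grimme, 1 M) at M06-2X/def2-TZVP//B3LYP-D3(BJ)/def2-SVP in the gas phase. The blind forecast of 27.0 kcal/mol for the barrier in free energy (low modes after Grimme, 1 M) above the complex of the two partners at M06-2X/def2-TZVP//B3LYP-D3(BJ)/def2-SVP in the gas phase was 9.7 kcal/mol too low.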